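Which bonds have to be made and broken in `CC(=O)O/[C:1]([CH:3]=[CH2:2])=[CH:6]/[C:7](C)=[C:9]=O>>CC(=O)O[C:1]1=[CH:3][CH2:2][C:9](=O)[C:7](C)=[CH:6]1`? As drawn, from left to right, this step is a six-electron ring closure of a dienylketene to a cyclohexa-2,4-dienone. The one new bond is C9-C2, and it joins the two ends of the carbon chain on the left. That open-chain molecule has three carbon-carbon double bonds along its backbone: C3-C2, C6-C1 and C9-C7. C9 is the central carbon of the ketene, and C2 is the methylene end of the vinyl group. The molecule on the right is a cyclic ketone with six carbons in its ring and two double bonds in that ring. C3-C2 drops to a single bond, which makes C2 a ring methylene, and C1-C3 rises to a double bond. C6-C1 drops to a single bond, and C7-C6 rises to a double bond. C9-C7 drops to a single bond, and C9 becomes the ketone carbon of the ring. The acetoxy group sits on C1 and the methyl group on C7, while C3 and C6 carry one hydrogen each. In the ring, C1 stands directly across from C9, and the new bond lies between the ketone carbon and the methylene carbon. For both reaction energies the reactant side's energy is taken off the product side's: a difference between the reactant and the product, each at its lowest located minimum; the class is one in which one molecule becomes another; everything here is at B3LYP-D3(BJ)/def2-SVP in the gas phase, the geometries and harmonic frequencies too. A correction of +1.8 kcal/mol leads from this step's reaction energy of -31.5 kcal/mol in electronic energy to -29.7 kcal/mol with zero-point energy. The correction is a change in zero-point energy, the energy that every vibration keeps even at absolute zero: no molecule is gained or lost here, so the correction reflects stiffer or softer vibrations, not more or fewer of them. For the 14,077 computed steps of whatever class in which one molecule becomes another, the largest with 26 non-hydrogen atoms, the median correction is 0.0 kcal/mol, four in five from -0.9 kcal/mol to +1.8 kcal/mol; a step of an unknown class can go by its electronic reaction energy alone, give or take 1.8 kcal/mol. Counting this class alone, 127 steps give a median correction of +1.8 kcal/mol, four in five between +1.6 kcal/mol and +2.3 kcal/mol; the step told here stands inside that range. On a further step of the class the estimate of the reaction energy with zero-point energy is its electronic reaction energy plus 1.8 kcal/mol, give or take 0.5 kcal/mol (how far that range reaches from its median); the margins told here describe the correction's spread, not the reaction energy's accuracy. Worked on this step, the rule by the count of molecules keeps -31.5 kcal/mol; computed: -29.7 kcal/mol; 1.8 kcal/mol apart, inside the count's margin of 1.8 kcal/mol. The class's rule on this step: -31.5 kcal/mol plus 1.8 kcal/mol gives -29.7 kcal/mol, which is the computed value to the tenth; of the two the class's rule lands nearer.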